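Let us start by drawing the two partners side by side, `C=C/[CH:7]=[N+:6](/C)[O-:4]` and `CC(C)[C:2]#[C:8]C`. On the nitrone, C7 carries a hydrogen and a vinyl group and is double-bonded to N6. N6 carries a methyl group and the formal positive charge, and O4, bonded to N6, carries the formal negative charge. That gives us C7 and O4 as the two ends of the dipole. On the alkyne, the triple bond runs between C2 and C8, with an isopropyl group on C2 and a methyl group on C8. Each end of the triple bond carries one alkyl group.

Two ends can meet two ends in two ways, and that is our fork. Path 1 is drawn as `C=C/[CH:7]=[N+:6](/C)[O-:4].CC(C)[C:2]#[C:8]C>>C=C[C@H:7]1[N:6](C)[O:4][C:2](C(C)C)=[C:8]1C`: C7-C8 forms and O4-C2 forms. Path 2 is drawn as `C=C/[CH:7]=[N+:6](/C)[O-:4].CC(C)[C:2]#[C:8]C>>C=C[C@H:7]1[N:6](C)[O:4][C:8](C)=[C:2]1C(C)C`: C7-C2 forms and O4-C8 forms. On either path C7-N6 drops to a single bond, and the triple bond between C2 and C8 becomes a double bond. Each product is a five-membered ring holding O4, N6, C7, C2 and C8, with the vinyl group still on C7. Reading the product of path 1, `C=C[C@@H:7]1[C:8](C)=[C:2](C(C)C)[O:4][N:6]1C`, we find the isopropyl-bearing C2 bonded to O4 and the methyl-bearing C8 bonded to C7. The product of path 2, `C=C[C@@H:7]1[C:2](C(C)C)=[C:8](C)[O:4][N:6]1C`, has C8 bonded to O4 and C2 bonded to C7.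

From the structures alone, the forecaster reasoned that neither alkyl group would polarize the triple bond strongly. The forecaster thought that the vinyl group would not decide between the two ends of the alkyne. The forecaster judged that the room around the reacting atoms would settle the matter. It pictured C7 as the tight end of the dipole, and it thought that the oxygen end would be open. Path 2 would push the branched isopropyl group against the vinyl group and the methyl group on N6, while path 1 would send it toward the open oxygen. The forecaster expected that path 1 would have the lower barrier.

What follows is electronic energy at ωB97M-V/def2-TZVP on geometries from B3LYP-D3(BJ)/def2-SVP in the gas phase, with each barrier counted from the separated molecules, wherever nothing else is named. The blind forecast that path 1 would have the lower barrier does not hold: the barrier in electronic energy above the separated molecules at ωB97M-V/def2-TZVP//B3LYP-D3(BJ)/def2-SVP in the gas phase on path 1, 15.2 kcal/mol, and that on path 2, 15.1 kcal/mol, are about the same.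

Now we walk each path up to its saddle point and write down the two forming bonds. At its transition state, path 1 holds its five reacting atoms in a ring, with C7-C8 at 2.22 Å and O4-C2 at 2.06 Å at the transition state of path 1. Path 2 has a ring of the same five-atom size at its transition state, with C7-C2 at 2.21 Å and O4-C8 at 2.05 Å at the transition state of path 2.

Back to the energies: what separates the two saddle points? The barrier in electronic energy above the separated molecules at ωB97M-V/def2-TZVP//B3LYP-D3(BJ)/def2-SVP in the gas phase of path 2 and that of path 1 lie 0.1 kcal/mol apart, which counts as about the same. Path 2 and path 1 lie too close to name a winner.

Next we ask how far each path has travelled at its saddle point, and for that we need a yardstick. By bond order is meant the Wiberg bond order in the IAO basis, at B3LYP-D3(BJ)/def2-SVP. With that yardstick on the board, the two paths are about the same in the mean share of their change in bond order that the two forming bonds have made and the synchronicity, all at the transition state. The transition state is early in both paths. For the two new bonds of path 1 taken as a pair, C7-C8 and O4-C2 are about equally far along at the transition state of path 1.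

We leave the saddle points now and go on to the two rings as drawn. There the methyl and isopropyl groups have changed places on the ring double bond, and we can set the energies of the two sides next to each other. The reaction energy in electronic energy between the separate, relaxed molecules of the two sides at ωB97M-V/def2-TZVP//B3LYP-D3(BJ)/def2-SVP in the gas phase on path 2, -44.0 kcal/mol, is higher than that on path 1, -45.2 kcal/mol.

Last on the board goes the pair of barriers from the method that produced the geometries. The barrier in electronic energy above the separated molecules at B3LYP-D3(BJ)/def2-SVP in the gas phase on path 1, 11.0 kcal/mol, and that on path 2, 11.3 kcal/mol, are about the same.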